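`Cc1cccc([C:4]#[N+:5][S-:8])c1.CO[C:1]#[CH:7]>>CO[c:1]1[c:4](-c2cccc(C)c2)[n:5][s:8][cH:7]1`

`Cc1cccc([C:4]#[N+:5][S-:8])c1.C[C:1]#[CH:7]>>Cc1cccc(-[c:4]2[n:5][s:8][cH:7][c:1]2C)c1`

One class holds both reactions shown: taken from left to right as drawn, either one is a 1,3-dipolar cycloaddition of a nitrile sulfide to an alkyne.

Both members have the same nitrile sulfide on the left-hand side: an aryl ring with a methyl group in the meta position, C4 attached to that ring, C4 triple-bonded to N5, and N5 bonded to S8. N5 carries a formal plus charge and S8 a formal minus charge. The partner in both members is a terminal alkyne, with C1 triple-bonded to C7 and the hydrogen on C7. On the right-hand side of both members stands one molecule, a five-membered ring made of C1, C4, N5, S8 and C7, with the aryl ring on C4. The right-hand side has two bonds that the left-hand side lacks: C4-C1 forms and S8-C7 forms. The triple bonds C4-N5 and C1-C7 are gone; those atom pairs remain bonded as ring bonds, and the two formal charges are gone as well. One group separates the members. In the methoxy member C1 carries a methoxy group through its oxygen; in the methyl member C1 carries a methyl group. On each side that group is bonded directly to C1, an atom whose bonds change; in the ring, C1 lies between C4 and C7.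

Right-hand side less left-hand side, taken between the separate, relaxed molecules of the two sides: that is either member's reaction energy; the four reaction energies are electronic energies, computed at B3LYP-D3(BJ)/def2-SVP; structures are not part of the comparison: reactants and products are the gas-phase ones in both media; a difference of 1.0 kcal/mol or less is too close to call; above that, the lower reaction energy is the more negative or less positive one.

The methoxy member has a reaction energy of -85.4 kcal/mol in the gas phase, the methyl member one of -76.2 kcal/mol, so that the methoxy member lies 9.2 kcal/mol lower.

Taken in a conductor-like polarizable continuum model of acetonitrile, the reaction energy is -81.8 kcal/mol in the methoxy member's case and -72.9 kcal/mol in the methyl member's: the methoxy member is lower in reaction energy by 8.9 kcal/mol.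

On paper, the methyl member's reaction forwards and the methoxy member's backwards add up to an exchange, whose energy is the methyl member's reaction energy less the methoxy member's.

On going from the gas phase to the conductor-like model of acetonitrile the reaction energy of the methoxy member shifts by +3.6 kcal/mol, the one of the methyl member by +3.3 kcal/mol; the difference was +9.2 kcal/mol and becomes +8.9 kcal/mol: a change of 0.3 kcal/mol.

Within the class (363 counted pairs from 281 reactions), the median sizes are 3.5 kcal/mol for the shift of a reaction energy and 0.4 kcal/mol for the change of a difference; in eight pairs out of ten the change stays at 1.0 kcal/mol or less; a lower member is named in the gas phase in 186 pairs; in the conductor-like model of acetonitrile that member stays lower in 168, gives way in 6, and the call is too close in 12; that count includes this pair.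

For one more pair from the class, take the difference in the conductor-like model of acetonitrile to be its value in the gas phase: within 1.0 kcal/mol of that value eight times out of ten; in 168 of the 186 ranked pairs the lower member stays the same; one reaction energy alone shifts by 3.5 kcal/mol in the median, at least double the 0.4 kcal/mol of a difference; what is measured is the change of medium, not the error of the continuum model.

The rule, applied to this pair, misses by 0.3 kcal/mol, within the 1.0 kcal/mol allowed; the methoxy member stays the lower member, in the gas phase and in the conductor-like model of acetonitrile.

How often such an estimate holds was counted on some computed cases of the class; for further cases it may hold less often.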